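Which bonds change in `C[S@@:1](=[O:5])[C:2](C)(Cc1cccnc1)[CH3:8]>>C[S:1][OH:5].C[C:2](Cc1cccnc1)=[CH2:8]`, and where does the barrier of this step stand within its class?

The step drawn here, read from left to right, is a sulfoxide syn elimination.

H8-O5 forms, H8-C8 breaks and C2-S1 breaks, while C8-C2 rises to a double bond. The reactant, `C[S@@:1](=[O:5])[C:2](C)([CH3:8])Cc1cccnc1`, is a sulfoxide: S1 is a stereocentre carrying a methyl group, O5 through a double bond, and C2. H8 is one of the three hydrogens of the methyl carbon C8, and C2 bears, beside S1 and C8, another methyl group and a methylene group leading to a pyridine ring. That ring has six atoms, and its point of attachment is separated from the ring nitrogen by one ring carbon. The reaction gives two molecules. The first, `C[S:1][OH:5]`, is a sulfenic acid: O5 now bears the former H8, and the sulfur-oxygen bond is drawn single. The second, `[CH2:8]=[C:2](C)Cc1cccnc1`, is an alkene: C8 is now a terminal methylene group, and C2 no longer bears sulfur.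

The geometries come from B3LYP-D3(BJ)/def2-SVP; the barriers, electronic energies in the gas phase, count from the reactant at its lowest located minimum. The barrier of this step: 34.1 kcal/mol at M06-2X/def2-TZVP; 35.3 kcal/mol at ωB97M-V/def2-TZVP; the move, +1.2 kcal/mol. The median move among 121 steps of its class computed alike is +1.5 kcal/mol; eight of ten moves range from +1.0 kcal/mol to +1.8 kcal/mol: this step lies inside that span. The class's median added to the barrier at M06-2X/def2-TZVP estimates the barrier at ωB97M-V/def2-TZVP for a next step computed alike, 0.5 kcal/mol being the allowance: it held in eight of ten or more of these steps. Before anything is added, this step's two barriers stand 1.2 kcal/mol apart; adding the median gives 35.6 kcal/mol and leaves 0.3 kcal/mol: within the allowance. This step does not belong to the 121 steps counted.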